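`CC(C)CC(C)(C)[S@H+:4][SiH2-:7]>>CC(C)CC(C)(C)[S:4][SiH3:7]`

`CC(C)(c1cccc(Cl)c1)[S@@H+:4][SiH2-:7]>>CC(C)(c1cccc(Cl)c1)[S:4][SiH3:7]`

The pair shown is made of two reactions of a single class: each time, from left to right as drawn, a shift of a hydrogen from sulfur to silicon in the Lewis adduct of a silylene with a single thiol molecule, the second half of the insertion into the S-H bond, computed in the gas phase.

Both reactions share one working end: a sulfur, S4, bonded to a carbon that bears two methyl groups and one group besides, with a silicon, Si7, bonded to S4. On the left-hand side of each reaction, S4 carries a formal positive charge and three bonds: to that carbon, to Si7 and to H4. Si7 carries a formal negative charge and two hydrogens. On the right-hand side, neither atom carries a formal charge, S4 has two bonds, and Si7 has three hydrogens, the former H4 among them. The new bond is Si7-H4, which forms; S4-H4 breaks and is gone.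

The two members differ in the third group on the carbon bonded to S4. In the isobutyl member, that group is an isobutyl group, joined through its methylene carbon. In the 3-chlorophenyl member, it is a phenyl ring joined through a ring carbon, with a chlorine on the ring at position three from that point of attachment. In each member, the group stands on that same carbon on both sides of the reaction, with that one carbon between it and S4.

Both reaction energies are defined alike: the difference between the reactant and the product, each at its lowest located minimum, with the left-hand side subtracted; the four reaction energies are electronic energies, computed at B3LYP-D3(BJ)/def2-SVP; lower means further towards the negative; at 1.0 kcal/mol or less apart, two reaction energies are too close to call; the same structures, those optimised in the gas phase, are used in both media.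

The isobutyl member's reaction energy in the gas phase amounts to -40.9 kcal/mol, the 3-chlorophenyl member's to -42.9 kcal/mol; the two differ by 2.0 kcal/mol, with the 3-chlorophenyl member the lower.

Taken in a conductor-like polarizable continuum model of acetonitrile, the reaction energy is -36.6 kcal/mol in the isobutyl member's case and -38.8 kcal/mol in the 3-chlorophenyl member's: the 3-chlorophenyl member is lower in reaction energy by 2.2 kcal/mol.

The difference, the 3-chlorophenyl member's reaction energy less the isobutyl member's, is what a formal exchange would cost or give: the 3-chlorophenyl member's reaction forwards together with the isobutyl member's backwards.

The isobutyl member's reaction energy shifts by +4.3 kcal/mol between the gas phase and the conductor-like model of acetonitrile; the 3-chlorophenyl member's shifts by +4.1 kcal/mol: the difference goes from -2.0 kcal/mol to -2.2 kcal/mol, a change of 0.2 kcal/mol.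

The count for this class covers 123 pairs built from 117 reactions: a pair's difference changes by a median of 0.5 kcal/mol, against 4.3 kcal/mol for a reaction energy alone, both as sizes; in eight pairs out of ten the change is 0.9 kcal/mol or less; 60 pairs can be ranked in the gas phase, and in the conductor-like model of acetonitrile the ranking is unchanged in 38, reversed in none and lost, as too close, in 22; the pairs counted for the class include this pair.

For a pair of the class that was not counted, no correction is applied: the difference in the gas phase is taken over in the conductor-like model of acetonitrile, and eight times out of ten that misses by 0.9 kcal/mol or less; in 38 of the 60 ranked pairs the lower member stays the same; a difference changes by 0.5 kcal/mol in the median, a reaction energy on its own shifts by 4.3 kcal/mol: at least twice as much; the counts compare one setting with the other and give no verdict on the continuum model.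

This pair's own difference changes by 0.2 kcal/mol between the two settings, within the rule's 0.9 kcal/mol; the ranking is the same both times: the 3-chlorophenyl member lies lower in the gas phase and in the conductor-like model of acetonitrile.

How often such an estimate holds was counted on some computed cases of the class; for further cases it may hold less often.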